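Before any number, what has to be known? The drawing comes first: `c1c(c(ccc1)[N+]([O-])=O)/[CH:1]=[CH:3]/C(=O)Nc1ccc(C)cc1.[cH:8]1o[cH:9][cH:4][cH:7]1>>c1(ccc(C)cc1)NC(=O)[C@H:3]1[C@H:1](c2ccccc2[N+](=O)[O-])[C@@H:8]2[CH:7]=[CH:4][C@H:9]1O2`. On the left, C3 carries the amide carbonyl and C1 carries the ring with the ortho nitro group. In the furan, the oxygen joins C8 and C9, and C7 and C4 complete the ring. On the right, C1-C8 and C3-C9 are new bonds, the oxygen bridges C8 and C9, C3-C1 drops to a single bond, and C7-C4 rises to a double bond.

In kind, the step is a Diels-Alder reaction.

Two questions remain open: how large is the barrier, and how long are C1-C8 and C3-C9 at the saddle point?

The forecaster had the structures, the changing bonds, the method and the questions, and no number. The forecaster reasoned that furan would act as the diene through C8 and C9, and that it would pay for giving up some ring stabilisation. The forecaster judged the secondary amide a weak acceptor. Substitution at both alkene carbons should add cost. Partial loss of conjugation with the aryl ring and the amide should add more. The nitrophenyl group was thought to lower the acceptor orbital. The forecaster reasoned that the large substituents would gain contact with the furan ring. The forecaster assumed no entropy penalty for an electronic energy.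

The two new bonds called for a separate argument. The forecaster reasoned that the amide would polarise C1 as the electrophilic end and favour early C1-C8 bonding. The nitrophenyl group should favour early bonding at C3, since charge developing on C1 would be benzylic and could delocalise into the nitro-bearing ring. The forecaster judged the nitroaryl group the stronger stabiliser of developing negative charge. It reasoned that the ortho-substituted ring would make approach to C1 harder, while the forecaster thought the amide on C3 flatter. The forecaster concluded that C3-C9 would be somewhat shorter than C1-C8 in the transition structure.

What stands behind the numbers that can test this? Both energies and geometries are those of OrbMol v2, which is a neural network potential. The potential stands in for ωB97M-V/def2-TZVPD. A small network taught on related steps at the potential's target DFT level corrected both geometries and energies. Numbers mean gas-phase electronic energy, counted from the isolated molecules.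

How large is the barrier, then? The calculation finds a 20.3 kcal/mol barrier. The blind guess of 21.0 kcal/mol for the barrier came out 0.7 kcal/mol too high. The barrier comes from a single starting conformer.

And the two sides against each other? Here the computed figure is an energy of reaction of -8.2 kcal/mol between the isolated, relaxed molecules of the two sides.

What does the saddle point look like? GFN2-xTB provided the Wiberg bond orders and the charges. The new links appear as C1-C8 with a bond order of 0.38 at the transition state and C3-C9 with a bond order of 0.37. The alkene carbons have C3-C1 with a bond order of 1.40. The furan ring has C8-C7 with a bond order of 1.28, C7-C4 with a bond order of 1.57 and C4-C9 with a bond order of 1.29.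

What yardstick is there for the distances? The product side supplies it, with C1-C8 of length 1.57 Å in the path's last minimum and a C3-C9 distance of 1.57 Å at the path's end.

Now the transition state, one bond at a time. The computed structure shows C1-C8 of length 2.10 Å at the saddle point. The forecast of 2.30 Å for C1-C8 came out 0.20 Å too long. Its partner shows C3-C9 of length 2.10 Å in the transition state. The guess of 2.12 Å for C3-C9 lay 0.02 Å too long. The carbonyl group on the alkene lies away from the diene (exo), and the other approach is not told here.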